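`[Pd+:4](<-[OH:3][B-:6]1(OCCO1)[c:2]1ccc(F)cc1)(<-[P:1](C(C)(C)C)(c1ccccc1-c1ccccc1)C(C)(C)C)[c:5]1cc(C(=O)N2C[C@@H]3[C@@H](CNC3)C2)oc1`

Next to the metal sit a phosphine on P1, a furan ring on C5, and a hydroxyl oxygen, O3, that also holds boron B6. Here is the coupling step, with palladium at its centre: `[Pd+:4](<-[OH:3][B-:6]1(OCCO1)[c:2]1ccc(F)cc1)(<-[P:1](C(C)(C)C)(c1ccccc1-c1ccccc1)C(C)(C)C)[c:5]1cc(C(=O)N2C[C@@H]3[C@@H](CNC3)C2)oc1>>[Pd:4]([c:2]1ccc(cc1)F)([c:5]1cc(oc1)C(=O)N1C[C@H]2CNC[C@H]2C1)(<-[P:1](C(C)(C)C)(C(C)(C)C)c1ccccc1-c1ccccc1)<-[OH:3][B:6]1OCCO1`. P1 belongs to biphenylyl di-tert-butylphosphine. The furan carries an amide on the carbon beside its ring oxygen, and the amide nitrogen sits in a fused pair of pyrrolidine rings. Boron B6 holds O3, a glycol ring and a fluorophenyl group, attached through C2, with the fluorine para to C2. That fluorophenyl group is the one that moves. In the drawing the metal carries a positive charge and boron a negative one, and both charges are gone in the final form. The drawing shows a transmetalation from a bound boronate. The furan and its amide tail come along unchanged as spectators. The origin of energies and geometries is OrbMol v2, which is a neural network potential. Several things stay open on paper.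

Does the moving carbon already touch the metal before the step begins? The drawing leaves it out, but C2 bridges B6 and Pd4 from the start. How does the distance from the metal to that carbon run along the path? Pd4-C2 goes from 2.36 Å through 2.14 Å at the saddle point to 2.02 Å. What happens to the link between that carbon and boron on the way to the top? C2-B6 runs from 1.64 Å at the start to 2.02 Å in the transition state. The angle Pd4-C2-B6 runs from 87° at the start to 79° in the transition structure. How do the groups around the metal arrange themselves? At the saddle point the four atoms on Pd4 pair off, C2 across from P1 and O3 across from C5. At the start the angle C5-Pd4-O3 is 168°, at the saddle point 166°, at the end 166°. Does the oxygen on the metal hold its place? At the start Pd4-O3 is 2.14 Å, at the saddle point 2.17 Å. Does the phosphine feel the change? Pd4-P1 moves from 2.28 Å through 2.36 Å in the transition structure to 2.50 Å.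

The bond Pd4-C2 is completed, and C2-B6 is lost. At the end boron keeps its glycol ring and stays on O3, O3 stays on Pd4, and the fluorophenyl group shares the metal with the furan. The potential mimics ωB97M-V/def2-TZVPD. What does the passage cost? The scale is gas-phase electronic energy, from the starting minimum. This step has a barrier of 10.4 kcal/mol. The path was traced from one starting conformer. Counted from the start, the final form is 3.3 kcal/mol lower. The same saddle point gives a barrier of 13.7 kcal/mol for the way back. The other steps of the cycle were not calculated.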